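In `[N-:4]=[N+:8]=[O:6].CC(C)(C)O[C:9](C)=[CH2:5]>>CC(C)(C)O[C@:9]1(C)[N:4]=[N:8][O:6][CH2:5]1` two bonds have to be made, O6-C5 and N4-C9. The C5-C9 double bond drops to a single bond, and O6-N8 drops to a single bond as well. The new bonds close a five-membered ring of C9, N4, N8, O6 and C5 in the product, with C9 still carrying its methyl group and the oxygen of the tert-butyl ether.

As drawn, from left to right, this step is a 1,3-dipolar cycloaddition of nitrous oxide to an alkene.

What has to be known before any barrier can be trusted as a number? First of all, where the structures come from. The saddle point, at which the reacting atoms form a ring of five atoms, and the minima on both sides were optimised at B3LYP-D3(BJ)/def2-SVP. Every other level here is a single point on those structures. Three questions stand open. How high is the barrier at the level of the geometry? What do the single points give? And how far does each of them lie from the first number?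

Unless something else is named, an energy here is an electronic energy at B3LYP-D3(BJ)/def2-SVP in the gas phase, and a barrier is counted from the separated molecules. The optimised saddle point carries a barrier of 28.1 kcal/mol at B3LYP-D3(BJ)/def2-SVP in the gas phase, in electronic energy, above the separated molecules. A single point on those structures then yields a barrier of 33.3 kcal/mol at ωB97X-D/def2-SVP//B3LYP-D3(BJ)/def2-SVP in the gas phase, in electronic energy, above the separated molecules. A second single point, on the same structures, yields a barrier of 37.2 kcal/mol at ωB97X-D/def2-TZVP//B3LYP-D3(BJ)/def2-SVP in the gas phase, in electronic energy, above the separated molecules.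

A careful reader also asks about the two ends of the step, products against reactants. The optimised minima give a reaction energy of -5.0 kcal/mol at B3LYP-D3(BJ)/def2-SVP in the gas phase, in electronic energy, between the separate, relaxed molecules of the two sides. The first single point gives a reaction energy of -8.7 kcal/mol at ωB97X-D/def2-SVP//B3LYP-D3(BJ)/def2-SVP in the gas phase, in electronic energy, between the separate, relaxed molecules of the two sides. The second gives a reaction energy of -4.1 kcal/mol at ωB97X-D/def2-TZVP//B3LYP-D3(BJ)/def2-SVP in the gas phase, in electronic energy, between the separate, relaxed molecules of the two sides.

How large is each difference in the barrier, taken in the same order? Set against B3LYP-D3(BJ)/def2-SVP, ωB97X-D/def2-SVP//B3LYP-D3(BJ)/def2-SVP raises the barrier, counted from the separated molecules, by 5.2 kcal/mol, both in electronic energy in the gas phase. For the second single point, set against B3LYP-D3(BJ)/def2-SVP, ωB97X-D/def2-TZVP//B3LYP-D3(BJ)/def2-SVP raises the barrier, counted from the separated molecules, by 9.1 kcal/mol, both in electronic energy in the gas phase.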